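Groups at the reacting atoms first, as drawn: `C[Se@:3](=[O:1])[C@:6](C)(Cc1cccnc1)[CH3:4]>>C[Se:3][OH:1].C[C:6](Cc1cccnc1)=[CH2:4]`. The step drawn here, read from left to right, is a selenoxide syn elimination. The left side is one molecule, a selenoxide, and Se3 carries a methyl group, O1 on a drawn double bond, and C6. Se3 also has a stereo mark in the drawing; the right side has none. C6 carries two methyl groups and a methylene linker to a pyridine ring. Note to self: C4 is the carbon of one of those methyl groups, and H4 is one of its three hydrogens. The linker sits on a ring carbon with one ring carbon between it and the ring nitrogen. The right side is two molecules. The small one has Se3 between its methyl group and O1, with the selenium-oxygen link drawn single and the former H4 on O1, a hydroxyl group on selenium. The other is an alkene: C4 is now a terminal methylene, and C6 bears the second methyl group and the pyridine-carrying linker. H4-O1 is the one new bond. H4 passes from C4 to O1, and H4-C4 breaks. C6-Se3 breaks too. C4-C6 rises to a double bond. A reaction energy is the difference between the separate, relaxed molecules of the two sides; only the level of the energy changes: the geometries are those of B3LYP-D3(BJ)/def2-SVP; electronic energies in the gas phase are used throughout. At M06-2X/def2-TZVP this step's reaction energy is 3.0 kcal/mol; at ωB97M-V/def2-TZVP it is 3.5 kcal/mol: the reaction energy shifts by +0.5 kcal/mol. Within the class, over 99 counted steps, the shift has its median at +1.0 kcal/mol; +0.6 kcal/mol to +1.4 kcal/mol holds eight of ten; this step is among those counted and lies under that span. For a further step of this class, add 1.0 kcal/mol to the value at M06-2X/def2-TZVP, and the result estimates its reaction energy at ωB97M-V/def2-TZVP, usually to within 0.4 kcal/mol (how far the span above reaches from its median); such a margin covers the move from one level to the other and says nothing of the error left at the second. Worked on this step, 3.0 kcal/mol plus 1.0 kcal/mol makes 4.0 kcal/mol; at ωB97M-V/def2-TZVP the calculation gives 3.5 kcal/mol, a gap of 0.5 kcal/mol, outside the margin.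

How often such an estimate holds was counted on some computed cases of the class; for further cases it may hold less often.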